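`C[CH:6]=[C:8]=O.COC[CH:5]=[O:7]>>COC[C@H:5]1[C@H:6](C)[C:8](=O)[O:7]1`

`O=[C:8]=[CH:6]F.COC[CH:5]=[O:7]>>COC[C@@H:5]1[C@@H:6](F)[C:8](=O)[O:7]1`

As drawn, from left to right, either reaction is a [2+2] cycloaddition of a ketene with a carbonyl compound to a beta-lactone.

The methyl member and the fluoro member share their aldehyde, methoxyacetaldehyde, with C5 as its carbonyl carbon and O7 as its carbonyl oxygen. Each also has a ketene, in which C6 is doubly bonded to C8 and C8 carries a terminal oxygen. In both reactions C6-C5 forms and C8-O7 forms, while C6-C8 drops to a single bond and C5-O7 drops to a single bond. As drawn, no bond breaks outright. The one group that is changed stands on C6: a methyl group in the methyl member, a fluoro group in the fluoro member. It therefore sits directly on an atom that gains a bond. Each product is a beta-lactone, a four-membered ring of three carbons and one oxygen. C8 is the carbonyl carbon of the lactone, and the methoxymethyl group stands on C5.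

Both members' barriers are counted from the separated molecules; both kinds of energy are asked on one set of geometries, optimised at B3LYP-D3(BJ)/def2-SVP, with the harmonic frequencies from there; two barriers that lie 1.0 kcal/mol or less apart count as too close to call; the level B3LYP-D3(BJ)/def2-SVP and the gas phase hold for every barrier here; zero-point-corrected means that the zero-point energy of the harmonic vibrations is added to the electronic energy. For the methyl member the barrier in electronic energy is 18.1 kcal/mol, for the fluoro member it is 7.4 kcal/mol, a gap of 10.7 kcal/mol with the fluoro member as the lower. The barriers in the zero-point-corrected energy are 19.7 kcal/mol for the methyl member and 9.1 kcal/mol for the fluoro member; between the two lies a gap of 10.6 kcal/mol, the fluoro member being the lower. The methyl member's barrier moves by +1.6 kcal/mol from electronic energy to the zero-point-corrected energy, the fluoro member's by +1.7 kcal/mol; with its sign, as the fluoro member's barrier less the methyl member's, the gap reads -10.7 kcal/mol and then -10.6 kcal/mol: a move of 0.1 kcal/mol. Among 461 counted pairs that 357 reactions of the class form, the sizes of the moves have these medians: 1.6 kcal/mol for a barrier, 0.1 kcal/mol for a gap; for eight of ten gaps the move is 0.3 kcal/mol or less; the order that is called in electronic energy, in 338 pairs, stands in the zero-point-corrected energy in 333, is turned round in none and is too close to call in 5; this pair is among those counted. When a further pair of the class is taken up, carry the gap over from electronic energy to the zero-point-corrected energy unchanged and allow 0.3 kcal/mol, which covers eight cases of ten; the barriers themselves move at least twice as far: 1.6 kcal/mol in the median against 0.1 kcal/mol; none of these numbers says how accurate the harmonic treatment is. With 0.1 kcal/mol, the move of this pair's gap lies within the 0.3 kcal/mol that eight of ten keep; the order of the two holds, with the fluoro member the lower in electronic energy as in the zero-point-corrected energy.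

How often such an estimate holds was counted on some computed cases of the class; for further cases it may hold less often.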